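`C[N-:6][N+:1]#[C:5]c1ccc(F)cc1.C[C:7]#[CH:3]`

Two bonds have to be made, C5-C3 and N6-C7, and a sceptic wants the drawing in front of him before saying anything about them: `C[N-:6][N+:1]#[C:5]c1ccc(F)cc1.C[C:7]#[CH:3]>>C[n:6]1[n:1][c:5](-c2ccc(F)cc2)[cH:3][c:7]1C`. What can be read off it? C5 carries the fluorophenyl group and is joined to N1, N1 is joined to N6, and N6 carries a methyl group. C7 carries the other methyl group, and C3 is the alkyne carbon that bears a hydrogen. On the left N1 has a formal positive charge and N6 a formal negative charge, and on the right neither has a formal charge. C5-N1 and C3-C7 are drawn as triple bonds on the left and as bonds of a ring on the right. That ring has five atoms: N6, N1, C5, C3 and C7. As drawn, from left to right, this step is a 1,3-dipolar cycloaddition of a nitrile imine to an alkyne.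

What has to be known next? How high is the barrier of this step, from which starting point is it counted, and what happens to the number when the same structures are given other energies? A number without its convention answers none of this, and here the convention is plain: energies are given in electronic energy at ωB97M-V/def2-TZVP//B3LYP-D3(BJ)/def2-SVP in the gas phase, unless something else is named, and a barrier is counted from the separated molecules. The saddle point of this step comes out with a barrier of 9.3 kcal/mol in electronic energy above the separated molecules at ωB97M-V/def2-TZVP//B3LYP-D3(BJ)/def2-SVP in the gas phase.

Is there another starting point? The two partners can meet on the way to the saddle point, and the count can begin there. That same saddle point then has a barrier of 14.2 kcal/mol in electronic energy above the complex of the two partners at ωB97M-V/def2-TZVP//B3LYP-D3(BJ)/def2-SVP in the gas phase. How far apart do the two starting points lie on the surface where the structures were optimised? In the calculation, counted from the complex of the two partners the barrier in electronic energy at B3LYP-D3(BJ)/def2-SVP in the gas phase is 7.0 kcal/mol higher than counted from the separated molecules. The depth of the complex is no sharp number here: in a double-zeta basis close partners borrow each other's basis functions, and that lowers both the complex and the transition state by a few kcal/mol against the separated molecules.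

The next thing to test is the method and the basis set, with the structures left untouched. What does one fixed set of structures give under each of them? In the calculation, keeping the structures of the saddle point and of the minima on both sides as B3LYP-D3(BJ)/def2-SVP gave them, the barrier in electronic energy above the separated molecules in the gas phase is 5.3 kcal/mol at B3LYP-D3(BJ)/def2-SVP, 4.2 kcal/mol at B3LYP-D3(BJ)/6-31G(d), 7.8 kcal/mol at B3LYP-D3(BJ)/def2-TZVP, 8.2 kcal/mol at ωB97X-D/def2-SVP and 9.3 kcal/mol at ωB97M-V/def2-TZVP. A sceptic also asks what each change does against the level that supplied the geometry. Taking the entries in turn, going from B3LYP-D3(BJ)/def2-SVP to B3LYP-D3(BJ)/6-31G(d)//B3LYP-D3(BJ)/def2-SVP, in electronic energy in the gas phase, lowers the barrier, counted from the separated molecules, by 1.1 kcal/mol. Next, going from B3LYP-D3(BJ)/def2-SVP to B3LYP-D3(BJ)/def2-TZVP//B3LYP-D3(BJ)/def2-SVP, in electronic energy in the gas phase, raises the barrier, counted from the separated molecules, by 2.5 kcal/mol. Likewise, going from B3LYP-D3(BJ)/def2-SVP to ωB97X-D/def2-SVP//B3LYP-D3(BJ)/def2-SVP, in electronic energy in the gas phase, raises the barrier, counted from the separated molecules, by 3.0 kcal/mol.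

One question remains: where does the step lead, once the ring of five atoms has closed? The surface that supplied the structures has a -104.8 kcal/mol reaction energy in electronic energy between the minima at the two ends of the path at B3LYP-D3(BJ)/def2-SVP in the gas phase. The same two ends of the path carry a -108.8 kcal/mol reaction energy in electronic energy between the minima at the two ends of the path at ωB97M-V/def2-TZVP//B3LYP-D3(BJ)/def2-SVP in the gas phase.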